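`CC[S:2]([CH2:3][CH3:9])=[N:8]C(=O)C(OC)OC`

Three bonds have to be made or broken in this step, H9-N8, H9-C9 and C3-S2, in the reaction as drawn: `CC[S:2]([CH2:3][CH3:9])=[N:8]C(=O)C(OC)OC>>[CH2:9]=[CH2:3].CC[S:2][NH:8]C(=O)C(OC)OC`. As drawn, from left to right, this step is a syn elimination of a sulfilimine over five centres, the nitrogen taking the beta hydrogen, giving an alkene and a sulfenamide.

The left side holds one molecule, the sulfilimine `CC[S:2]([CH2:3][CH3:9])=[N:8]C(=O)C(OC)OC`. Its sulfur, S2, carries two ethyl groups and is drawn with a double bond to N8. One of those ethyl groups takes part in the step: C3 is its methylene carbon, bound to S2, and C9 is its methyl carbon, with H9 as one of the three hydrogens on C9. The other ethyl group stays out of the reacting atoms. N8 has no hydrogen on the left side, and it bears a dimethoxyacetyl group through that group's carbonyl carbon.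

The right side holds two molecules. One is the alkene `[CH2:9]=[CH2:3]`, ethylene, built from C3 and C9. H9-C9 and C3-S2 are lost here, C9-C3 rises to a double bond, and C3 and C9 each carry two hydrogens. The other molecule is the sulfenamide `CC[S:2][NH:8]C(=O)C(OC)OC`, in which H9-N8 is the new bond. In this molecule the sulfur-nitrogen link is drawn as a single bond, S2 has one ethyl group, and N8 bears the former H9 beside its acyl group.

A reaction energy here is the product side's energy less the reactant side's, taken between the separate, relaxed molecules of the two sides; a single level serves throughout, B3LYP-D3(BJ)/def2-SVP in the gas phase, for geometries and harmonic frequencies too; in this class one molecule becomes two; free energies are for ideal gases at 298.15 K, each species at 1 atm; the entropy term of a correction is minus that temperature times the change of entropy, so a loss of entropy gives it a plus sign. In electronic energy the reaction energy is -5.7 kcal/mol, in free energy -18.4 kcal/mol: this step's correction comes to -12.7 kcal/mol. One molecule ends as two, so vibration has turned into free motion: the entropy term alone comes to -11.1 kcal/mol; beside the entropy term stands -1.6 kcal/mol of zero-point energy and thermal enthalpy. Class aside, over 8,900 computed steps in which one molecule becomes two, none larger than 27 non-hydrogen atoms, the middle one of the corrections is -15.2 kcal/mol; four in five stay between -17.1 kcal/mol and -13.4 kcal/mol; for a step whose class is not counted, that gives the rule by the count of molecules: electronic reaction energy less 15.2 kcal/mol, margin 1.9 kcal/mol. The margin is too narrow for some kinds of splitting, though, which take off about 18 kcal/mol. In this class by itself 95 steps are counted: a median correction of -13.7 kcal/mol, with four in five from -15.0 kcal/mol to -13.3 kcal/mol; this step lies over that range. To estimate the reaction energy in free energy of a further step of this class, take 13.7 kcal/mol off its electronic reaction energy and allow a margin of 1.3 kcal/mol, that range's farthest reach from its median, which covers at least four in five of the counted steps; neither margin says how accurate a reaction energy is at this level: each measures the spread of the correction. For this step the count of molecules alone leads to -20.9 kcal/mol, the calculation to -18.4 kcal/mol: a gap of 2.5 kcal/mol, outside the count's margin of 1.9 kcal/mol. By the class's median, -5.7 kcal/mol less 13.7 kcal/mol, the estimate for this step is -19.4 kcal/mol: a gap of 1.0 kcal/mol to the computed -18.4 kcal/mol, inside the class's margin of 1.3 kcal/mol; the nearer estimate is the class's; a step beyond the end of the class's range that lies nearer the median can still lie inside the class's margin, which is that range's longer side.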